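Take the bonds that have to be made and broken in this reaction, drawn with its labels: `N#Cc1ccc[c:6](=[O:3])[nH:7]1.[OH2:9]>>N#Cc1ccc[c:6]([OH:3])[n:7]1.[OH2:9]`. Two bonds break, H7-N7 and O9-H9, and two bonds form, H7-O9 and O3-H9. Read the left side with me. The ring of `N#Cc1ccc[c:6](=[O:3])[nH:7]1` has six atoms and carries a cyano group. C6 is double-bonded to O3 and joined to N7, and N7 bears H7. The other molecule, `[OH2:9]`, has O9 bearing H9. On the right side, in `N#Cc1ccc[c:6]([OH:3])[n:7]1`, the former H9 sits on O3 and N7 bears no hydrogen. O9 now bears the former H7 in place of H9, so the small molecule comes out as `O`, the same kind of molecule it went in as. C6-O3 drops to a single bond.

As drawn, from left to right, this step is a tautomerisation by a 1,3-proton shift over one relay molecule.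

You now have the whole change in front of you, and two things stay open for us: where the transition state lies, and whether the bonds change together or one after the other. A word on the numbers you are about to meet: unless something else is named, barriers are counted from the complex of the two partners and given in electronic energy, in a conductor-like polarizable continuum model of water, at B3LYP-D3(BJ)/ma-def2-SVP (with p functions on hydrogen); the geometries were optimised in that medium too. Bond orders are Wiberg bond orders in the IAO basis.

Follow the path from the reactant end, and keep your eye on H7 and H9, the two hydrogens that move. In the calculation, 24% of the way along the stretch of the path in which the bonds change, the electronic energy at B3LYP-D3(BJ)/ma-def2-SVP (with p functions on hydrogen) in a conductor-like polarizable continuum model of water lies 4.0 kcal/mol above the complex of the two partners; H7-O9 measures 1.60 Å (bond order 0.14), O3-H9 measures 1.57 Å (0.17), H7-N7 measures 1.05 Å (0.73), O9-H9 measures 1.00 Å (0.70).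

Where does the transition state lie? The transition state lies at 50% of the stretch of the path in which the bonds change. How high is the climb to it? The calculation gives a 13.7 kcal/mol barrier at B3LYP-D3(BJ)/ma-def2-SVP (with p functions on hydrogen) in a conductor-like polarizable continuum model of water, in electronic energy, above the complex of the two partners. Right beside that figure stands a 14.4 kcal/mol barrier at ωB97M-V/def2-TZVP//B3LYP-D3(BJ)/ma-def2-SVP (with p functions on hydrogen) in a conductor-like polarizable continuum model of water, in electronic energy, above the complex of the two partners.

How far have the four forming and breaking bonds come at the transition state? Early or late is judged here by the bond orders: on average the four forming and breaking bonds have come 48% of their way at the transition state (early under 40%, late over 60%), which makes it central; the place on the way, in per cent of the stretch, is a second measure. Which of the two bonds at H9 has come further there? O3-H9 and O9-H9 are about equally far along at the transition state.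

The path has a single stage. Do the bonds change together or one after the other? Along the path O3-H9 and O9-H9 change together. For H9, O3-H9 reaches half of its change at 55% of the stretch of the path in which the bonds change, and O9-H9 reaches half of its change at 55% of that stretch. Turn to H7: H7-O9 reaches half of its change at 47% of that stretch, and H7-N7 reaches half of its change at 47% of that stretch.

H7-N7 and O9-H9 are the two bonds that break. Look at them again: 96% of the way along the stretch of the path in which the bonds change, the electronic energy at B3LYP-D3(BJ)/ma-def2-SVP (with p functions on hydrogen) in a conductor-like polarizable continuum model of water lies 2.5 kcal/mol above the complex of the two partners; H7-O9 measures 0.99 Å (bond order 0.73), O3-H9 measures 1.00 Å (0.70), H7-N7 measures 1.75 Å (0.14), O9-H9 measures 1.64 Å (0.16). The calculation finds a reaction energy of 1.5 kcal/mol at B3LYP-D3(BJ)/ma-def2-SVP (with p functions on hydrogen) in a conductor-like polarizable continuum model of water, in electronic energy, between the minima at the two ends of the path.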